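Read the structures first: `Fc1cccc(-c2cc[c:3]([N:5]=[N+:7]=[N-:4])[n:2]c2)c1>>Fc1cccc(-c2cc[c:3]3[n:5][n:7][n:4][n:2]3c2)c1`. On the left the azide group sits on C3 through N5, and its chain runs on through N7 to the terminal N4. The ring nitrogen N2 is the direct neighbour of C3. The fluorophenyl group stands on the ring carbon across from C3 and is bonded to neither N2 nor N4.

Which bond is new? N2-N4 forms, so a ring closes. The product carries a new five-membered ring fused to the six-membered one. The step drawn here, read from left to right, is an azide-tetrazole ring closure.

What should this closure cost, and what should it pay? The closure should need the azide to bend and, the forecaster mistakenly thought, the ring nitrogen to pyramidalize, though that nitrogen bonds through its in-plane lone pair and can stay planar. The forecaster pictured a concerted closure with these two motions setting the height of the barrier. The forecaster expected the fused product to lie below the azide because it would trade a linear azide for a closed ring and one more bond. The forecaster thought that fusing the two rings and disturbing the pyridine ring would limit this gain.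

How high is the saddle point? From here on, energies are given in electronic energy at ωB97M-V/def2-TZVP//B3LYP-D3(BJ)/def2-SVP in the gas phase, unless something else is named, and a barrier is counted from the reactant at its lowest located minimum. The calculation arrives at a barrier in electronic energy above the reactant at its lowest located minimum at ωB97M-V/def2-TZVP//B3LYP-D3(BJ)/def2-SVP in the gas phase that comes to 20.2 kcal/mol. The blind forecast of 21.0 kcal/mol for the barrier in electronic energy above the reactant at its lowest located minimum at ωB97M-V/def2-TZVP//B3LYP-D3(BJ)/def2-SVP in the gas phase came out 0.8 kcal/mol too high, which counts as a hit.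

Does the kind of energy alter that figure? Zero-point energy brings a barrier in electronic energy with zero-point energy above the reactant at its lowest located minimum at ωB97M-V/def2-TZVP//B3LYP-D3(BJ)/def2-SVP in the gas phase that comes to 19.7 kcal/mol. Enthalpy gives a barrier in enthalpy above the reactant at its lowest located minimum at ωB97M-V/def2-TZVP//B3LYP-D3(BJ)/def2-SVP in the gas phase that comes to 19.1 kcal/mol. The free energy of activation is the difference in Gibbs free energy between the transition state and the reactant, the quantity that enters a rate expression. The harmonic treatment yields a barrier in free energy (harmonic, 1 atm) above the reactant at its lowest located minimum at ωB97M-V/def2-TZVP//B3LYP-D3(BJ)/def2-SVP in the gas phase that comes to 20.6 kcal/mol. With the low modes treated after Grimme, the calculation has a barrier in free energy (low modes after Grimme, 1 atm) above the reactant at its lowest located minimum at ωB97M-V/def2-TZVP//B3LYP-D3(BJ)/def2-SVP in the gas phase that comes to 20.4 kcal/mol. Moving to the other standard state, the harmonic treatment yields a barrier in free energy (harmonic, 1 M) above the reactant at its lowest located minimum at ωB97M-V/def2-TZVP//B3LYP-D3(BJ)/def2-SVP in the gas phase that comes to 20.6 kcal/mol. The Grimme treatment there gives a barrier in free energy (low modes after Grimme, 1 M) above the reactant at its lowest located minimum at ωB97M-V/def2-TZVP//B3LYP-D3(BJ)/def2-SVP in the gas phase that comes to 20.4 kcal/mol.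

And the level of theory, on unchanged geometries? With the saddle point and the minima on both sides kept as optimised at B3LYP-D3(BJ)/def2-SVP, the barrier in electronic energy above the reactant at its lowest located minimum in the gas phase comes to 20.8 kcal/mol at B3LYP-D3(BJ)/def2-SVP, 21.2 kcal/mol at ωB97X-D/6-311+G(d,p), 22.1 kcal/mol at ωB97X-D/def2-SVP and 20.2 kcal/mol at ωB97M-V/def2-TZVP. Taken one at a time, going from B3LYP-D3(BJ)/def2-SVP to ωB97X-D/6-311+G(d,p)//B3LYP-D3(BJ)/def2-SVP, in electronic energy in the gas phase, moves the barrier, counted from the reactant at its lowest located minimum, by 0.4 kcal/mol, which counts as about the same. Next, going from B3LYP-D3(BJ)/def2-SVP to ωB97X-D/def2-SVP//B3LYP-D3(BJ)/def2-SVP, in electronic energy in the gas phase, raises the barrier, counted from the reactant at its lowest located minimum, by 1.4 kcal/mol.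

Where does the step lead? The path ends on a -4.0 kcal/mol reaction energy in electronic energy between the minima at the two ends of the path at ωB97M-V/def2-TZVP//B3LYP-D3(BJ)/def2-SVP in the gas phase. The calculation adds a -4.1 kcal/mol reaction energy in electronic energy between the separate, relaxed molecules of the two sides at ωB97M-V/def2-TZVP//B3LYP-D3(BJ)/def2-SVP in the gas phase. It also holds a 1.9 kcal/mol reaction energy in electronic energy between the minima at the two ends of the path at B3LYP-D3(BJ)/def2-SVP in the gas phase. The blind forecast of -6.0 kcal/mol for the reaction energy in electronic energy between the separate, relaxed molecules of the two sides at ωB97M-V/def2-TZVP//B3LYP-D3(BJ)/def2-SVP in the gas phase came out 1.9 kcal/mol too low, which counts as a hit.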